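What could the forecaster see? It had the structures, the bonds that change, the level and the medium. It had no number from the calculation. So I start where it started, with the drawing.

I write the step down: `O=[C:9]1[CH:4]=[C:1](C(F)(F)F)[C@H:6]1c1ccco1>>O=[C:9]=[CH:4]/[C:1](C(F)(F)F)=[CH:6]/c1ccco1`.

I read the left side. The ring has four atoms: C9, C4, C1 and C6. C9 is the carbonyl carbon. C4 carries one hydrogen and is double-bonded to C1. C1 carries the trifluoromethyl group. C6 carries one hydrogen and the furan ring, and it closes the ring back to C9. Now the right side. The ring is gone. C9-C6 breaks. C9-C4 rises to a double bond, so C9 has two double bonds, one to oxygen and one to C4. C1-C6 rises to a double bond. C4-C1 drops to a single bond. The step drawn here, read from left to right, is an electrocyclic ring opening of a cyclobutenone to a vinylketene.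

I follow the forecaster now. The forecaster reasoned that C6 would flatten as C9-C6 stretched. The forecaster thought the p-orbital developing at C6 could overlap with the furan ring. That overlap should trim the barrier below that of an unsubstituted ring. The forecaster judged that the trifluoromethyl group on C1 would have a smaller say, since C1 would change only in bond order. The forecaster guessed one figure for the barrier on that reasoning. The forecaster expected C9-C6 at the transition state to lie between an intact single bond and full separation. The forecaster expected the electronic reorganisation to be about midway. A central transition state should go with that.

I turn to the calculation. I begin with the breaking bond, the one change that is drawn as a break. The optimised structures have C9-C6 measuring 1.59 Å at the reactant end of the path, then C9-C6 measuring 2.09 Å at the transition state. The forecast of 2.15 Å for C9-C6 came out 0.06 Å too long, which counts as a hit.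

How far has each bond come at that point? Four bonds are in play, so I want all four. By bond order is meant the Wiberg bond order in the IAO basis, by charge the IAO charge, at B3LYP-D3(BJ)/def2-SVP. The breaking bond comes with a C9-C6 bond order of 0.42 at the transition state, and its neighbour on the carbonyl side with a C9-C4 bond order of 1.27. The other two bonds sit at a C1-C6 bond order of 1.21 and a C4-C1 bond order of 1.49. C9-C6 stands at 55% of its change in bond order. Where, then, does the saddle point stand on the path? The blind forecast that the transition state would be central holds: the saddle point is central.

Now I look at the two ends of the breaking bond. The carbonyl carbon carries 0.38 e on C9 at the reactant end of the path, and then 0.39 e on C9 at the transition state. The ring carbon with the furan on it has -0.17 e on C6 at the reactant end of the path, and then -0.22 e on C6 at the transition state. Does anything stand between the two ends of the path? The path runs in one stage.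

Now the energies, which I left for the end. The level is ωB97M-V/def2-TZVP//B3LYP-D3(BJ)/def2-SVP in the gas phase and the energies are given in free energy (harmonic, 1 atm), unless something else is named; a barrier is counted from the minimum at the reactant end of the path. Where does the step land? The product end comes with a reaction energy of -3.7 kcal/mol in free energy (harmonic, 1 atm) between the minima at the two ends of the path at ωB97M-V/def2-TZVP//B3LYP-D3(BJ)/def2-SVP in the gas phase. I ask about the medium next, and keep the height itself for last. Going from the gas phase to a conductor-like polarizable continuum model of toluene at B3LYP-D3(BJ)/def2-SVP, in electronic energy, moves the barrier, counted from the minimum at the reactant end of the path, by 0.6 kcal/mol, which counts as about the same. Next, going from the gas phase to the SMD (solvation model based on density) continuum model of toluene at B3LYP-D3(BJ)/def2-SVP, in electronic energy, raises the barrier, counted from the minimum at the reactant end of the path, by 1.1 kcal/mol. And then, going from the gas phase to the SMD (solvation model based on density) continuum model of acetonitrile at B3LYP-D3(BJ)/def2-SVP, in electronic energy, raises the barrier, counted from the minimum at the reactant end of the path, by 1.5 kcal/mol.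

Now the height itself, level by level. The barrier in free energy (harmonic, 1 atm) above the minimum at the reactant end of the path in the gas phase, always with the saddle point and the minima on both sides as optimised at B3LYP-D3(BJ)/def2-SVP, comes to 17.5 kcal/mol at B3LYP-D3(BJ)/def2-SVP, 16.4 kcal/mol at B3LYP-D3(BJ)/def2-TZVP, 19.3 kcal/mol at PBE0-D3(BJ)/def2-TZVP, 22.7 kcal/mol at ωB97X-D/def2-TZVP and 22.6 kcal/mol at ωB97M-V/def2-TZVP. The blind forecast of 25.0 kcal/mol for the barrier in free energy (harmonic, 1 atm) above the minimum at the reactant end of the path at ωB97M-V/def2-TZVP//B3LYP-D3(BJ)/def2-SVP in the gas phase came out 2.4 kcal/mol too high.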